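`C[C:10]([CH3:2])=[CH:4][CH-:5][N+:1]#[C:7]c1c(F)c(F)c(F)c(F)c1F`

The bond to be made is H2-C7 and the bond to be broken is H2-C2, in the labelled reaction `C[C:10]([CH3:2])=[CH:4][CH-:5][N+:1]#[C:7]c1c(F)c(F)c(F)c(F)c1F>>C[C:10](=[CH2:2])/[CH:4]=[CH:5]\[N:1]=[CH:7]\c1c(F)c(F)c(F)c(F)c1F`. As drawn, from left to right, this step is a [1,6] shift of hydrogen from a methyl group, cis to the dipole on the far carbon of the vinyl group, to the nitrile carbon of a C-vinyl nitrile ylide, giving a 2-azatriene. The reactant is an open chain that ends in one aromatic ring. C10 carries two methyl groups, one of them C2 with H2 among its three hydrogens, and a double bond to C4. C4 bears one hydrogen and a single bond to C5. C5 bears one hydrogen and the formal negative charge, and it is bonded to N1, which bears the formal positive charge. N1 has a triple bond to C7, and C7 carries a pentafluorophenyl ring, with fluorine on each of the five other ring carbons. The path of H2 runs from C2 to C7, at the two ends of the chain of C2, C10, C4, C5, N1 and C7. In the product, C2-C10 rises to a double bond and C2 is a methylene end. C10-C4 drops to a single bond, and C4-C5 rises to a double bond. The nitrogen-carbon triple bond is now a double bond, both formal charges are gone, and C7 bears the former H2 beside the ring. As drawn, C10 and N1 stand cis across the new double bond at C4, and C5 and the ring stand trans across the nitrogen-carbon double bond. Both barriers are electronic energies in the gas phase, counted from the reactant at its lowest located minimum, on geometries from B3LYP-D3(BJ)/def2-SVP. -2.7 kcal/mol: by so much this step's barrier moves from B3LYP/def2-SVP, 15.8 kcal/mol, to B3LYP-D3(BJ)/def2-SVP, 13.1 kcal/mol. In its class 166 steps are computed alike, median move -1.9 kcal/mol; the middle eight tenths reach from -3.2 kcal/mol to -0.7 kcal/mol: this step lies inside that span. For a next step computed alike expect the barrier at B3LYP-D3(BJ)/def2-SVP within 1.3 kcal/mol of its barrier at B3LYP/def2-SVP plus the class's median: no fewer than eight of ten counted steps lay within the allowance. This step's own barriers, 15.8 kcal/mol at B3LYP/def2-SVP and 13.1 kcal/mol at B3LYP-D3(BJ)/def2-SVP, differ by 2.7 kcal/mol; adding the median gives 13.9 kcal/mol and leaves 0.8 kcal/mol: within the allowance. This step is one of the 166 steps counted.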